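I start with what the forecaster could see. It had the two drawn sides of the step, the list of bonds that change, the method and the medium. It had no energy, no length and no optimised geometry. I take the same view and read the structures.

The reactant is `[CH3:1][C@H:4](C(=O)N(C)C)[S@@:3](C)=[O:2]`. C4 carries four things: the methyl carbon C1, the carbonyl of the dimethylamide group, the sulfinyl sulfur S3 and one hydrogen. S3 bears O2 and a methyl group of its own. The products are `[CH2:1]=[CH:4]C(=O)N(C)C` and `C[S:3][OH:2]`. I go through the changes one by one. H1 sits on C1 at the start and on O2 at the end. That means H1-C1 breaks and H1-O2 forms. C4-S3 breaks, and the sulfur fragment leaves with the hydrogen on its oxygen. C1-C4 rises to a double bond, and S3-O2 drops to a single bond. The labelled reaction is `CN(C)C(=O)[C@@H:4]([CH3:1])[S@@:3](C)=[O:2]>>CN(C)C(=O)[CH:4]=[CH2:1].C[S:3][OH:2]`.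

Now the forecast. The forecaster pictured O2 taking H1 from C1 while sulfur left C4, all in one cyclic pass with no charged intermediate. It reasoned that the dimethylamide group would give little special help or hindrance at C4. The forecaster therefore expected a barrier in the usual range for an elimination of this kind from a plain methyl hydrogen. It thought that such cyclic eliminations should run fairly evenly. The forecaster expected the hydrogen to sit roughly midway between carbon and oxygen, with the bond from carbon to sulfur clearly stretched. It concluded that the transition state should be central.

Now the computed structure. I begin with the geometry, bond by bond. I commit to the hydrogen transfer as my starting point. The optimised reactant has an H1-C1 distance of 1.10 Å at the reactant end of the path, and the saddle point has an H1-C1 distance of 1.31 Å at the transition state. On this length, the forecast of 1.38 Å for H1-C1 was 0.07 Å too long, which counts as a hit. The partner on the other side of the hydrogen comes next: I find an H1-O2 distance of 1.30 Å.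

Next the sulfur. The path starts with a C4-S3 distance of 1.91 Å at the reactant end of the path and reaches a C4-S3 distance of 2.50 Å at the transition state. The forecast of 2.35 Å for C4-S3 was 0.15 Å too short, which counts as a hit. The four atoms of the elimination show an angle H1-C1-C4-S3 of -2° at the transition state, and at the saddle point the amide carbonyl group is s-cis to the forming C1-C4 double bond.

What moves in the reactive mode? The saddle point has a single imaginary frequency of 1002i cm-1. Within it, of the stretching of the three forming and breaking bonds in the imaginary mode, H1-O2 makes up 54%, and of the stretching of the three forming and breaking bonds in the imaginary mode, H1-C1 makes up 46%. For the sulfur bond, of the stretching of the three forming and breaking bonds in the imaginary mode, C4-S3 makes up 0%.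

Now the height. A convention before the number: energies are given in free energy (harmonic, 1 M) at ωB97M-V/def2-TZVP//B3LYP-D3(BJ)/def2-SVP in the gas phase, unless something else is named, and a barrier is counted from the reactant at its lowest located minimum. The climb comes out as a barrier of 32.5 kcal/mol in free energy (harmonic, 1 M) above the reactant at its lowest located minimum at ωB97M-V/def2-TZVP//B3LYP-D3(BJ)/def2-SVP in the gas phase. Against that value, the blind forecast of 28.0 kcal/mol for the barrier in free energy (harmonic, 1 M) above the reactant at its lowest located minimum at ωB97M-V/def2-TZVP//B3LYP-D3(BJ)/def2-SVP in the gas phase was 4.5 kcal/mol too low. For the two product molecules the calculation yields a reaction energy in free energy (harmonic, 1 M) between the separate, relaxed molecules of the two sides at ωB97M-V/def2-TZVP//B3LYP-D3(BJ)/def2-SVP in the gas phase that comes to 7.4 kcal/mol.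

One question is left: where on the way from reactant to products does the saddle point stand? I need bond orders for that, and bond orders are Wiberg bond orders in the IAO basis and charges are IAO charges, at B3LYP-D3(BJ)/def2-SVP. I take the bonds one at a time. H1-O2 stands at 52% of its change in bond order at the transition state. H1-C1 stands at 49% of its change in bond order. C4-S3 stands at 57% of its change in bond order. Over the set, on average the three forming and breaking bonds stand at 53% of their change in bond order. The calculation also reports a synchronicity of 0.96 at the transition state, and along the path the bonds change in one stage. As for the position, the blind forecast that the transition state would be central holds: the saddle point is central.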